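Bonds to make and break, with the atom labels taken from this drawing: `[BH3-:9][NH3+:6].C[C:2](CC1CC1)=[O:1]>>[BH2:9][NH2:6].C[C@@H:2](CC1CC1)[OH:1]`. As drawn, from left to right, this step is a transfer of two hydrogens from an amine borane to a carbonyl group. New on the product side are H6-O1 and H9-C2; gone are H6-N6 and B9-H9. Each side holds two molecules, and neither side carries a net charge. On the left, one molecule is the amine borane `[BH3-:9][NH3+:6]`, drawn with a formal minus charge on B9 and a formal plus charge on N6. The other is the ketone `C[C:2](=[O:1])CC1CC1`, whose carbonyl group is made up of C2 and O1; a methyl group and a cyclopropylmethyl group complete it, the ring being three-membered. On the right stand the aminoborane `[BH2:9][NH2:6]`, drawn with no formal charge on B9 or N6, and the secondary alcohol `C[C@H:2]([OH:1])CC1CC1`. C2-O1 drops to a single bond. H6 and H9 end up on the former carbonyl unit, one at each of its two atoms: O1 is now a hydroxyl oxygen, and C2 is drawn as a stereocentre with a defined configuration. The geometries, the harmonic frequencies and the energies all come from one level, B3LYP-D3(BJ)/def2-SVP in the gas phase; for both reaction energies the reactant side's energy is taken off the product side's: a difference between the separate, relaxed molecules of the two sides; in this class two molecules become two others. This step's reaction energy is -18.2 kcal/mol in electronic energy and -16.5 kcal/mol with zero-point energy: a correction of +1.7 kcal/mol. Zero-point energy is what vibrations hold even at absolute zero: the correction is the product side's zero-point energy less the reactant side's. Across all classes, over 2,071 computed steps in which two molecules become two others (none larger than 23 non-hydrogen atoms), around a median of +1.2 kcal/mol, four in five of the corrections lie from -0.2 kcal/mol to +1.8 kcal/mol; a step of an unknown class can go by this: add 1.2 kcal/mol to its electronic reaction energy, give or take 1.4 kcal/mol. A step run backwards has the opposite correction, though, so that estimate holds only for steps like those counted. In this class by itself 296 steps are counted: a median correction of +1.7 kcal/mol, with four in five from +1.1 kcal/mol to +2.2 kcal/mol; this step's own correction lies inside that range. Knowing the class sharpens the estimate: add 1.7 kcal/mol to the electronic reaction energy of a further step to reach the one with zero-point energy, margin 0.6 kcal/mol (how far that range reaches from its median); the two margins come from how far the corrections scatter; the error of the level itself is in neither. Worked on this step, the rule by the count of molecules gives -17.0 kcal/mol; computed: -16.5 kcal/mol; 0.5 kcal/mol apart, inside the count's margin of 1.4 kcal/mol. With the class's median, -18.2 kcal/mol plus 1.7 kcal/mol, the estimate for this step, -16.5 kcal/mol, meets the computed value to the tenth; on this step the class's rule is the closer of the two.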